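A: How high is the barrier for this step: `C(=O)([C:4](C)=[CH2:3])N1[C@H]2CCN(C(=O)[C@H](C(C)C)NC(OC(C)(C)C)=O)[C@@H]2C2(CCC2)C1=O.F[C:6](F)F>>F[C:6](F)(F)[CH2:3][C:4](C)C(=O)N1C(=O)C2(CCC2)[C@H]2N(CC[C@H]12)C(=O)[C@@H](NC(=O)OC(C)(C)C)C(C)C`?

B: Read the drawing before any energy. Which bonds change?

A: One bond forms, C3-C6, and C3-C4 becomes a single bond. As drawn, the step is an attack of a carbon radical on the methylene carbon of an alkene that bears a carbonyl group.

B: What sits on those atoms?

A: C3 is the methylene carbon, with two hydrogens. C4 carries a methyl group and a carbonyl group. That carbonyl is bonded to a ring nitrogen, which bears a second carbonyl in the ring. C6 carries three fluorines and the unpaired electron. In the product the unpaired electron stands on C4, and C3 is a methylene between C4 and C6.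

B: Then two things are open. How far apart are C3 and C6 in the transition state? And does C3-C4 there sit nearer its length in the reactant or in the product?

A: The computation returns a C3-C6 length of 2.55 Å at the saddle, beside a C3-C6 separation of 1.52 Å at the product end.

B: And the alkene bond?

A: The computed set is a C3-C4 distance of 1.33 Å at the start of the path, a C3-C4 distance of 1.34 Å in the transition state and a C3-C4 distance of 1.49 Å in the path's last minimum.

B: Now the height.

A: For the energies, the measure is gas-phase electronic energy, from the complex of both partners. The origin of structures and energies is OrbMol v2 (a neural network potential). The climb comes out as a barrier of 1.3 kcal/mol. The start is one located arrangement of the partners, in one conformer, which need not be the lowest.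

B: And where does the step finish?

A: It comes with a -44.3 kcal/mol reaction energy between the minima at either end. The potential was fitted to ωB97M-V with def2-TZVPD.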